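`C[Si](C)(C)/[CH:2]=[CH:3]/[CH2:9][B:7](Cl)Cl>>C[Si](C)(C)[C@H:2]([CH:3]=[CH2:9])[B:7](Cl)Cl`

`F/[CH:2]=[CH:3]/[CH2:9][B:7](Cl)Cl>>F[C@H:2]([CH:3]=[CH2:9])[B:7](Cl)Cl`

The pair shown is made of two reactions of a single class: from left to right as drawn, a 1,3-borotropic shift of an allylboron compound each time.

Both reactions are built on the same frame: a chain of three carbons, C2, C3 and C9, and a boron atom, B7, that carries two chlorines. On the left-hand side of each reaction, the starting allylboron compound has B7 bonded to the end carbon C9, a double bond between C2 and C3, and a single bond between C3 and C9. On the right-hand side stands its isomer, with B7 bonded to C2, at the opposite end of the chain, and C9 as a bare methylene end. The right-hand side has the new bond B7-C2, and B7-C9 is lost. C9-C3 rises to a double bond, and C3-C2 drops to a single bond.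

One group is changed. The trimethylsilyl member has a trimethylsilyl group on C2, bonded through silicon, and the fluoro member has a fluorine atom on C2. On both sides of each reaction that group stands on C2, an atom whose bonds change. On the left-hand side, C3 and C9 lie between C2 and B7. On the right-hand side, the group and B7 share C2.

Two reaction energies within 1.0 kcal/mol of each other are too close to call; otherwise the more negative one is named as the lower; neither kind of energy has structures of its own: structures and harmonic frequencies are those of B3LYP-D3(BJ)/def2-SVP; neither the level nor the medium changes: each number is a reaction energy at B3LYP-D3(BJ)/def2-SVP in the gas phase; either member's reaction energy is a difference between the reactant and the product, each at its lowest located minimum: right-hand side less left-hand side; a molecule's zero-point-corrected energy takes in, beside the electronic energy, the energy that its harmonic vibrations keep at absolute zero.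

The trimethylsilyl member's reaction energy in electronic energy amounts to -5.6 kcal/mol, the fluoro member's to 4.1 kcal/mol, so that the trimethylsilyl member lies 9.7 kcal/mol lower.

In the zero-point-corrected energy, -5.4 kcal/mol is computed as the reaction energy of the trimethylsilyl member, 3.9 kcal/mol as that of the fluoro member; the difference comes to 9.3 kcal/mol, and the lower value belongs to the trimethylsilyl member.

On paper, the fluoro member's reaction forwards and the trimethylsilyl member's backwards add up to an exchange, whose energy is the fluoro member's reaction energy less the trimethylsilyl member's.

The shifts from electronic energy to the zero-point-corrected energy are +0.2 kcal/mol (the trimethylsilyl member) and -0.2 kcal/mol (the fluoro member); with its sign, the difference is +9.7 kcal/mol before and +9.3 kcal/mol after the change, 0.4 kcal/mol apart.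

For this class the count runs over 88 pairs, which draw on 89 reactions: the median shift of a reaction energy is 0.2 kcal/mol in size, the median change of a difference 0.4 kcal/mol; eight in ten differences change by 0.6 kcal/mol or less; for the 69 pairs that can be ranked in electronic energy, the ranking in the zero-point-corrected energy is the same in 69, reversed in none and too close to call in none; that count includes this pair.

Looking ahead to the next pair of this class, carry the difference in electronic energy over unchanged; eight times out of ten the difference in the zero-point-corrected energy lies within 0.6 kcal/mol of that; of the 69 ranked pairs the ranking survives in 69; single reaction energies are shifted no more than differences in this class: 0.2 kcal/mol against 0.4 kcal/mol in the median; the counts compare one setting with the other and give no verdict on the harmonic treatment.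

This pair's own difference changes by 0.4 kcal/mol between the two settings, within the rule's 0.6 kcal/mol; in electronic energy as in the zero-point-corrected energy, the lower reaction energy belongs to the trimethylsilyl member.

How often such an estimate holds was counted on some computed cases of the class; for further cases it may hold less often.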